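How high is the barrier for this step, and which bond moves first?

Good question, and the drawing is the place to begin: `COc1ccc([C@H:1]([CH:2]=[CH2:3])[O:4][C:9](C(F)(F)F)=[NH:6])cc1>>COc1ccc(/[CH:1]=[CH:2]/[CH2:3][NH:6][C:9](C(F)(F)F)=[O:4])cc1`. C1 carries a para-methoxyphenyl group and one hydrogen, and it is bonded to O4 and to C2. C2 and C3 make up the vinyl group, with C3 as its terminal methylene. C9 stands between O4 and N6, and it carries the trifluoromethyl group. N6 bears one hydrogen.

As drawn, from left to right, this step is a [3,3]-sigmatropic rearrangement of an allylic imidate to an amide (the Overman type).

Read the two sides against each other. N6-C3 forms and O4-C1 breaks. C9-O4 rises to a double bond while N6-C9 drops to a single bond. In the same way, C1-C2 rises to a double bond and C2-C3 drops to a single bond. At the saddle point the reacting atoms form a ring of six atoms, in a chair.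

Let us take next what one would expect from the structures alone. The forecaster pictured the electrons shifting around the ring in a single event, so it expected one stage. The forecaster reasoned that the para-methoxyphenyl group on C1 would stabilize partial positive charge at that carbon. The forecaster argued that the trifluoromethyl group on C9 would make the oxygen a better leaving group and the nitrogen less eager to donate early. It concluded that O4-C1 would loosen ahead of the forming N6-C3. The forecaster judged that the transition state should sit roughly midway, because the aryl group would ease the partly broken state and the new carbonyl at O4 would offer a strong driving force. The forecaster assumed that the aryl group and the trifluoromethyl group would both lower the barrier compared with an unsubstituted case.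

Now we walk along the path, with one convention in hand: unless something else is named, barriers are counted from the minimum at the reactant end of the path and given in electronic energy, in the gas phase, at B3LYP-D3(BJ)/def2-SVP. Bond orders are Wiberg bond orders in the IAO basis.

Look at O4-C1 and N6-C3: 25% into the stretch of the path in which the bonds change, the electronic energy at B3LYP-D3(BJ)/def2-SVP in the gas phase stands at 22.9 kcal/mol above the minimum at the reactant end of the path; N6-C3 is 2.64 Å long (bond order 0.08), O4-C1 is 1.85 Å long (0.51).

Where does the transition state lie? The transition state is reached at 43% of the stretch of the path in which the bonds change. The blind forecast that the transition state would be central holds: at the transition state the two forming and breaking bonds stand, on average, at 43% of their change in bond order; under 40% counts as early and over 60% as late, so it is central; the per cent of the stretch measures something else, the place on the way.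

Do O4-C1 and N6-C3 change together, or one after the other? The blind forecast that O4-C1 would change before N6-C3 along the path holds: along the path N6-C3 lags behind O4-C1. O4-C1 has made half of its change by 30% of the stretch of the path in which the bonds change, and N6-C3 has made half of its change by 67% of that stretch.

And how many stages does the path have? The blind forecast that the path would run in one stage holds: the path runs in one stage.

So, to your first question: how high is the barrier? The calculation gives a barrier that comes to 31.2 kcal/mol in electronic energy above the minimum at the reactant end of the path at ωB97M-V/def2-TZVP//B3LYP-D3(BJ)/def2-SVP in the gas phase. Beside it stands a barrier that comes to 25.0 kcal/mol in electronic energy above the minimum at the reactant end of the path at B3LYP-D3(BJ)/def2-SVP in the gas phase. The blind forecast of 24.0 kcal/mol for the barrier in electronic energy above the minimum at the reactant end of the path at B3LYP-D3(BJ)/def2-SVP in the gas phase came out 1.0 kcal/mol too low, which counts as a hit.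

Now for N6-C3 and O4-C1 once again: 97% into the stretch of the path in which the bonds change, the electronic energy at B3LYP-D3(BJ)/def2-SVP in the gas phase stands at 1.6 kcal/mol above the minimum at the reactant end of the path; N6-C3 is 1.55 Å long (bond order 0.90), O4-C1 is 2.52 Å long (0.02).

At 97% of that stretch the path is not yet at its end: the energy there lies 24.9 kcal/mol above the minimum at the product end of the path. The whole step carries a -23.3 kcal/mol reaction energy in electronic energy between the minima at the two ends of the path at B3LYP-D3(BJ)/def2-SVP in the gas phase.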